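Notes for later, one step only. Drawn: `c1cc(F)ccc1-n1c2c(cn1)C[C@@]1(C=C2)[C@@H](O)[C@@H](C[C:2]#[CH:7])CCC1.c1cc(ccc1OC)[N:8]=[N+:3]=[N-:9]>>O[C@@H]1[C@@]2(CCC[C@@H]1C[c:2]1[n:9][n:3][n:8](-c3ccc(OC)cc3)[cH:7]1)Cc1c(n(-c3ccc(cc3)F)nc1)C=C2`.

Left side. The substrate, `c1(-n2ncc3C[C@]4([C@@H](O)[C@@H](C[C:2]#[CH:7])CCC4)C=Cc32)ccc(F)cc1`, has a terminal alkyne: C7 is the end carbon with its hydrogen, and C2 is the inner carbon, joined to a methylene group. That side chain hangs on a six-membered ring with the hydroxyl group on the neighbouring carbon. This ring shares a spiro carbon with a second six-membered ring, which is fused to a pyrazole carrying a para-fluorophenyl group. The anisyl azide, `[N:8](c1ccc(cc1)OC)=[N+:3]=[N-:9]`, has N8 on the aromatic ring, N3 in the middle with the positive formal charge, and N9 at the end with the negative one. The methoxy group stands para to N8.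

Right side. In the product, `C1C[C@@H]([C@@H]([C@@]2(C1)Cc1c(C=C2)n(-c2ccc(cc2)F)nc1)O)C[c:2]1[n:9][n:3][n:8]([cH:7]1)-c1ccc(OC)cc1`, C7-N8 and C2-N9 are new bonds, and C7, C2, N9, N3 and N8 make up one ring. The anisyl group sits on N8, the side chain sits on C2, and C7 keeps its hydrogen.

In kind, the step is a cycloaddition of an azide to a terminal alkyne that gives the 1,4-triazole.

The forecaster had the drawings, the changing bonds, the method and the questions, and no number. The forecaster reasoned that the alkyne was unactivated, with only a simple alkyl chain and no electron-withdrawing group. The forecaster judged that the para-methoxy group would help little with such a partner. The forecaster thought that the barrier would be chiefly the cost of distorting both partners and especially of bending the azide. The forecaster assumed that some stabilisation from contacts between two large polarisable molecules would be lost at the transition state. That loss should add slightly to the barrier.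

On the geometry, the forecaster expected the unhindered end nitrogen N9 to carry the larger orbital share, so its bond to C2 should run ahead. The forecaster reasoned that N8 would be more encumbered and conjugated with the ring, so C7-N8 should lag. The substituent on C2 was expected to keep C2-N9 from getting still shorter.

Now the calculation. The neural network potential OrbMol v2 gave energies and geometries. The potential aims to copy ωB97M-V/def2-TZVPD. Geometries and energies both include a correction from a small network taught on related steps at the potential's target DFT level. Values are gas-phase electronic energy, counted from the partners' complex.

The height of the step comes out as an activation barrier of 23.9 kcal/mol. The blind forecast of 22.0 kcal/mol for the barrier lies 1.9 kcal/mol under the calculated value. The whole step carries a reaction energy of -65.3 kcal/mol from one end of the path to the other. A single conformer and arrangement of the partners was followed, and a lower one is not ruled out.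

Next the bonds. GFN2-xTB gave charges and Wiberg bond orders. The saddle point has C7-N8 with a bond order of 0.26 at the transition state and C2-N9 with a bond order of 0.28. In the same picture the computation finds C7-C2 with a bond order of 2.56 and N3-N9 with a bond order of 2.08.

Lengths, with the product for scale: there the optimised structure has C7-N8 measuring 1.35 Å in the path's last minimum and C2-N9 at 1.36 Å at the end of the path. The saddle point itself has C7-N8 at 2.12 Å at the saddle. The forecast of 2.22 Å for C7-N8 is 0.10 Å longer than the calculated value. The other new bond comes in as C2-N9 at 2.13 Å at the saddle point. The guess of 2.03 Å for C2-N9 is 0.10 Å shorter than the calculated value.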